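The drawing comes before any number, and in `CC(C)/[CH:7]=[CH:11]/[CH:9]=[CH:6]\[CH:4]=[CH:8]/[CH:2]=[CH2:3]>>CC(C)[C@H:7]1[CH2:3]\[CH:2]=[CH:8]/[CH:4]=[CH:6]\[CH:9]=[CH:11]/1` the one substituent on the chain, an isopropyl group, sits on C7, while C3 at the other end of the chain is a methylene end. The neighbours of these two atoms, C11 and C2, each carry a single hydrogen and no other group. C3-C7 is the new bond. The product holds an eight-membered ring, and C7 stands in that ring with its isopropyl group and one hydrogen. As drawn, C2-C8, C4-C6 and C9-C11 each rises to a double bond, and C3-C2, C8-C4, C6-C9 and C11-C7 each drops to a single bond.

As drawn, from left to right, this step is an 8 pi electrocyclic ring closure of an octatetraene. The barrier is counted from the lowest conformer of the tetraene; the reactant end of the computed path is a coiled form of the chain that lies above that conformer, so the small height over that end is not the barrier of the reaction.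

What has to be known now? How high is the saddle point, and which number deserves the name of barrier? Where does the step end? Before any height is quoted, the terms need stating: here the level is ωB97M-V/def2-TZVP//B3LYP-D3(BJ)/def2-SVP in the gas phase, energies are told in electronic energy and a barrier is measured from the reactant at its lowest located minimum, save where something else is named.

On those terms, the tetraene faces a barrier that comes to 16.7 kcal/mol in electronic energy above the reactant at its lowest located minimum at ωB97M-V/def2-TZVP//B3LYP-D3(BJ)/def2-SVP in the gas phase. Is that the whole answer, or only one kind of energy? The sceptic asks next about zero-point energy. Once it is counted, the calculation has a barrier that comes to 17.4 kcal/mol in electronic energy with zero-point energy above the reactant at its lowest located minimum at ωB97M-V/def2-TZVP//B3LYP-D3(BJ)/def2-SVP in the gas phase. Put as a shift, going from electronic energy to electronic energy with zero-point energy at B3LYP-D3(BJ)/def2-SVP in the gas phase moves the barrier, counted from the reactant at its lowest located minimum, by 0.7 kcal/mol: the two values count as about the same.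

What of enthalpy? Here the tetraene faces a barrier that comes to 16.3 kcal/mol in enthalpy above the reactant at its lowest located minimum at ωB97M-V/def2-TZVP//B3LYP-D3(BJ)/def2-SVP in the gas phase. As a shift, going from electronic energy to enthalpy at B3LYP-D3(BJ)/def2-SVP in the gas phase moves the barrier, counted from the reactant at its lowest located minimum, by 0.4 kcal/mol: the two values count as about the same.

The free energy of activation is the free energy of the saddle point minus that of the reactant, at a given temperature and standard state.

With harmonic modes, the computed value is a barrier that comes to 19.8 kcal/mol in free energy (harmonic, 1 atm) above the reactant at its lowest located minimum at ωB97M-V/def2-TZVP//B3LYP-D3(BJ)/def2-SVP in the gas phase. Measured as a shift, going from electronic energy to free energy (harmonic, 1 atm) at B3LYP-D3(BJ)/def2-SVP in the gas phase raises the barrier, counted from the reactant at its lowest located minimum, by 3.1 kcal/mol.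

Does the treatment of the low modes matter? After Grimme, the tetraene faces a barrier that comes to 19.1 kcal/mol in free energy (low modes after Grimme, 1 atm) above the reactant at its lowest located minimum at ωB97M-V/def2-TZVP//B3LYP-D3(BJ)/def2-SVP in the gas phase. Seen as a shift, going from electronic energy to free energy (low modes after Grimme, 1 atm) at B3LYP-D3(BJ)/def2-SVP in the gas phase raises the barrier, counted from the reactant at its lowest located minimum, by 2.4 kcal/mol.

One choice remains open: the standard state. With a molar standard state and harmonic modes, the tetraene faces a barrier that comes to 19.8 kcal/mol in free energy (harmonic, 1 M) above the reactant at its lowest located minimum at ωB97M-V/def2-TZVP//B3LYP-D3(BJ)/def2-SVP in the gas phase. That same state, with the low modes after Grimme, brings a barrier that comes to 19.1 kcal/mol in free energy (low modes after Grimme, 1 M) above the reactant at its lowest located minimum at ωB97M-V/def2-TZVP//B3LYP-D3(BJ)/def2-SVP in the gas phase.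

Where does the path lead?

The step shows a reaction energy of -17.4 kcal/mol in electronic energy between the minima at the two ends of the path at B3LYP-D3(BJ)/def2-SVP in the gas phase.

It has a reaction energy of -21.9 kcal/mol in electronic energy between the minima at the two ends of the path at ωB97M-V/def2-TZVP//B3LYP-D3(BJ)/def2-SVP in the gas phase.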